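Which bonds have to be made, and which have to change, in `C/[N+:9]([CH2-:1])=[CH:3]\C#N.C[Si](C)(C)[C:7]#[CH:6]>>C[Si](C)(C)[C:7]1=[CH:6][C@@H:3](C#N)[N:9](C)[CH2:1]1`? Two bonds form: C3-C6 and C1-C7. C6-C7 drops to a double bond, and C3-N9 drops to a single bond.

As drawn, from left to right, this step is a 1,3-dipolar cycloaddition of an azomethine ylide to an alkyne.

What does the ylide bring to the step? The ylide `[CH2-:1]/[N+:9](C)=[CH:3]/C#N` has a chain of three heavy atoms at its reacting centre: C1, N9 and C3. C1 is a methylene end with a formal negative charge. N9 has a formal positive charge, and a double bond joins it to C3.

Which groups sit on these three atoms? N9 bears a methyl group. C3 bears one hydrogen and a cyano group, whose carbon is bonded directly to C3. C1 bears two hydrogens and is otherwise bonded to N9 alone.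

What does the alkyne bring? The alkyne `[CH:6]#[C:7][Si](C)(C)C` has a terminal triple bond between C6 and C7. C6 bears one hydrogen. C7 bears a trimethylsilyl group: its silicon is bonded directly to C7 and carries three methyl groups. The two alkyne carbons are therefore different ends, one with a hydrogen and one with silicon.

Which end meets which? As drawn, C3, the carbon with the cyano group, bonds to C6, the carbon with the hydrogen. C1, the methylene end, bonds to C7, the carbon with the silicon.

What stands at the end of the step? The product `C[N:9]1[CH2:1][C:7]([Si](C)(C)C)=[CH:6][C@H:3]1C#N` holds a five-membered ring with one nitrogen. Going round it, the atoms are N9, C1, C7, C6 and C3, and C3 is bonded back to N9. A double bond joins C6 and C7. C7 keeps the trimethylsilyl group and C6 keeps its hydrogen. C1 stands between N9 and C7 with its two hydrogens. The formal charges of the ylide are gone, as the drawn product carries none.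

Which groups come through as they were drawn? The cyano group stays on C3, the methyl group stays on N9, and the trimethylsilyl group stays on C7. C3 now bears four different substituents: a hydrogen, the cyano group, N9 and C6. It is drawn with one defined configuration.

Counted from the complex of the two partners, the energies are electronic, at B3LYP-D3(BJ)/def2-SVP in the gas phase; how far a bond has come is measured by the share made of its change in Wiberg bond order from end to end of the path. This step's barrier is 5.5 kcal/mol and its reaction energy -54.5 kcal/mol. The saddle point in numbers: C3-C6 2.36 Å (bond order 0.25) and C1-C7 2.45 Å (bond order 0.24).

On the mean the two forming bonds have come 25% of their way at the saddle point; the 123 steps of its class computed alike show a median of 21%, eight of ten between 15% and 23%: this step lies over the upper end of that span. Up to a reaction energy of -67.2 kcal/mol, their median, these steps make up the more downhill half, with saddle points at a median of 19%; the other half at 22%: in this class the bonds have come less far at the saddle points of the more downhill steps; this step is of the less downhill half. Three classes computed alike, in the order of their median reaction energies, each with that median and with the median of how far the bonds have come at its saddle points: this step's class, 123 steps: -67.2 kcal/mol, 21%; a transfer of two hydrogens from formic acid to an imine, drawn as one step, 37 steps: -17.3 kcal/mol, 50%; an electrocyclic ring opening of a cyclobutene, 210 steps: -9.5 kcal/mol, 45%. Within 6 points of the median of this step's class: there lie eight of ten or more of its steps, and so much a next step of the class has to allow for; less far the more downhill that next step is.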